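As drawn, methyl groups and a pyridine ring stand on or next to the reacting atoms of `C[C:6](=[O:8])[C:9](c1ccccn1)=[C:3]=[O:4].C[C:1]#[C:7]C>>C[c:6]1[o:8][c:1](C)[c:7](C)[c:3](=[O:4])[c:9]1-c1ccccn1`. As drawn, from left to right, this step is a [4+2] cycloaddition of an alpha-oxoketene with an alkyne to a 4H-pyran-4-one. The alpha-oxoketene `C[C:6](=[O:8])[C:9](=[C:3]=[O:4])c1ccccn1` has C9 at its centre. C9 bears the pyridine ring, attached through the ring carbon next to the ring nitrogen; it bears C6, which holds a methyl group and O8 as an acetyl group; and it is double-bonded to C3, the ketene carbon, which holds O4. The alkyne `C[C:1]#[C:7]C` has one methyl group on C1 and one on C7, and neither alkyne carbon bears a hydrogen. The product `C[c:1]1[o:8][c:6](C)[c:9](-c2ccccn2)[c:3](=[O:4])[c:7]1C` is one molecule with a six-membered ring that runs O8, C1, C7, C3, C9, C6 and back to O8. Two bonds form: O8-C1 links the acetyl oxygen to one alkyne carbon, and C3-C7 links the ketene carbon to the other. No pair of atoms bonded on the reactant side is parted on the product side. O8-C6 drops to a single bond, C9-C3 drops to a single bond, C6-C9 rises to a double bond, and C1-C7 drops from a triple to a double bond. In the product, the ring oxygen O8 has the methyl-bearing carbons C1 and C6 as its neighbours. C3 stands as the ring carbonyl carbon, with O4 outside the ring, between C7, which bears a methyl group, and C9, which bears the pyridine ring. Both levels are run on one set of geometries, from B3LYP-D3(BJ)/def2-SVP; each reaction energy is taken between the separate, relaxed molecules of the two sides; all energies are electronic energies in the gas phase. For this step the calculation gives a reaction energy of -51.4 kcal/mol at B3LYP/def2-SVP and of -59.5 kcal/mol at B3LYP-D3(BJ)/def2-SVP: a shift of -8.1 kcal/mol. Among the 277 steps counted for this class, the median shift is -6.0 kcal/mol, with eight of ten between -7.2 kcal/mol and -4.8 kcal/mol; among those counted, this step lies under that span. For a further step of this class, the reaction energy at B3LYP-D3(BJ)/def2-SVP is estimated as the one at B3LYP/def2-SVP less 6.0 kcal/mol, usually to within 1.2 kcal/mol, that span's farthest reach from its median; that margin is on the change of level alone. Applied to this step, the rule turns -51.4 kcal/mol into -57.4 kcal/mol (less 6.0 kcal/mol); at B3LYP-D3(BJ)/def2-SVP the calculation gives -59.5 kcal/mol, a gap of 2.1 kcal/mol, outside the margin.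

How often such an estimate holds was counted on some computed cases of the class; for further cases it may hold less often.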